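When the three-nitrogen chain of `C/N=[N+](\C)[N-]c1cc(F)cc(F)c1` meets `C#CCl`, which nitrogen ends up on the carbon that carries the chlorine?

Start with what is drawn. In `C/[N:7]=[N+:9](\C)[N-:6]c1cc(F)cc(F)c1` the central atom N9 bears a methyl group and the formal positive charge. The end atom N7 bears a methyl group and is double-bonded to N9. The other end atom, N6, bears the formal negative charge and the difluorophenyl ring. In `Cl[C:5]#[CH:1]` the chlorine sits on C5 and the hydrogen on C1.

Each end of the chain has to reach one end of the triple bond, and a five-membered ring closes. There are exactly two ways of pairing the ends. On path 2, N7-C5 and N6-C1 form: `C/[N:7]=[N+:9](\C)[N-:6]c1cc(F)cc(F)c1.Cl[C:5]#[CH:1]>>C[N:7]1[N:9](C)[N:6](c2cc(F)cc(F)c2)[CH:1]=[C:5]1Cl`. On path 1, N7-C1 and N6-C5 form: `C/[N:7]=[N+:9](\C)[N-:6]c1cc(F)cc(F)c1.Cl[C:5]#[CH:1]>>C[N:7]1[N:9](C)[N:6](c2cc(F)cc(F)c2)[C:5](Cl)=[CH:1]1`. In both cases N7-N9 drops to a single bond, and the triple bond C5-C1 drops to a double bond. The two products, `C[N:7]1[C:5](Cl)=[CH:1][N:6](c2cc(F)cc(F)c2)[N:9]1C` and `C[N:7]1[CH:1]=[C:5](Cl)[N:6](c2cc(F)cc(F)c2)[N:9]1C`, are the same ring with the chlorine in a different place: beside N7 in the one, beside N6 in the other.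

The drawings stop there, and three things remain to be known. How far apart are the atoms that must bond at each transition state? How high is each barrier from a common zero? Is the gap between the barriers wide enough to separate the paths?

Begin with path 2, and with distances. In the optimised structure, N7-C5 at the transition state of path 2, 2.10 Å, is shorter than N6-C1, 2.23 Å. A distance is one measure, though, and the sceptic wants a second one: how much of each new bond is there at this point? The bond orders are of Wiberg's kind, in the IAO basis, at B3LYP-D3(BJ)/def2-SVP. By that measure, on average the two forming bonds stand at 30% of their change in bond order at the transition state of path 2.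

Now path 1, where the pairing of the ends is swapped. The same two questions apply. In its optimised structure, N7-C1 at the transition state of path 1, 2.04 Å, is shorter than N6-C5, 2.32 Å. As for the bond orders, on average the two forming bonds stand at 29% of their change in bond order at the transition state of path 1.

Next come the energies, and a barrier means little until its zero is fixed: barriers are counted from the separated molecules; unless something else is named they are given in electronic energy, in the gas phase, at ωB97M-V/def2-TZVP//B3LYP-D3(BJ)/def2-SVP. Both paths start from the same two molecules, so one zero serves for both. How high, then, do the two transition states stand? The barrier in electronic energy above the separated molecules at ωB97M-V/def2-TZVP//B3LYP-D3(BJ)/def2-SVP in the gas phase on path 2, 15.3 kcal/mol, and that on path 1, 15.7 kcal/mol, are about the same. How wide is the gap between them? The barrier in electronic energy above the separated molecules at ωB97M-V/def2-TZVP//B3LYP-D3(BJ)/def2-SVP in the gas phase of path 1 and that of path 2 lie 0.4 kcal/mol apart, which counts as about the same. Can one path be named on these barriers? Path 2 and path 1 lie too close to name a winner.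

The two saddle points can still differ in their build. How evenly do the two new bonds grow on each path? The synchronicity at the transition state of path 1, 0.83, is smaller than that at the transition state of path 2, 0.94. For path 2 the bond orders allow one plain statement about the pair: at the transition state of path 2, N7-C5 and N6-C1 are about equally far along. And where do the saddle points stand on the way from the starting molecules to the ring? The transition state is early in both paths.

That leaves the far side of the fork, where the two rings differ in the place of the chlorine. How do the two reactions compare from start to finish? The reaction energy in electronic energy between the separate, relaxed molecules of the two sides at ωB97M-V/def2-TZVP//B3LYP-D3(BJ)/def2-SVP in the gas phase on path 2, -63.0 kcal/mol, is lower than that on path 1, -60.8 kcal/mol.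

One last check remains for the sceptic: what do the barriers look like with the method that produced the geometries? The barrier in electronic energy above the separated molecules at B3LYP-D3(BJ)/def2-SVP in the gas phase on path 2, 11.5 kcal/mol, and that on path 1, 11.6 kcal/mol, are about the same.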